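Let us begin with what you can read off the drawing. One partner is `COC(=O)[N-:7][N+:9](C)=[CH2:3]`. Its methylene carbon C3 is doubly bonded to N9, which bears a methyl group and a formal positive charge. Next to N9 sits N7, with a formal negative charge and a methyl carbamate carbonyl attached to it. The other partner is `Cl[C:1]#[CH:2]`, an alkyne with chlorine on C1 and a hydrogen on C2. The product is `COC(=O)[N:7]1[N:9](C)[CH2:3][CH:2]=[C:1]1Cl`.

Which bonds have to change? C3-C2 forms and N7-C1 forms, and the product is a five-membered ring. C3-N9 drops to a single bond. C2-C1, drawn triple in the alkyne, is drawn double in the ring. Chlorine ends up on the ring carbon next to the carbamate nitrogen.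

Now you ask the obvious thing: how high is the barrier? Before any number, you need a convention. Here, energies are given in electronic energy at ωB97M-V/def2-TZVP//B3LYP-D3(BJ)/def2-SVP in the gas phase, unless something else is named, and a barrier is counted from the separated molecules. With that fixed, the saddle point stands at a barrier in electronic energy above the separated molecules at ωB97M-V/def2-TZVP//B3LYP-D3(BJ)/def2-SVP in the gas phase that comes to 7.8 kcal/mol.

Is that the only number you may quote for this saddle point? Two molecules meet here. From where do you count, then? Starting at the complex, the calculation finds a barrier in electronic energy above the complex of the two partners at ωB97M-V/def2-TZVP//B3LYP-D3(BJ)/def2-SVP in the gas phase that comes to 11.3 kcal/mol. How far apart do the two zeros lie at the level of the geometry itself? There, counted from the complex of the two partners the barrier in electronic energy at B3LYP-D3(BJ)/def2-SVP in the gas phase is 5.1 kcal/mol higher than counted from the separated molecules. Keep basis-set superposition in mind: with a double-zeta basis, partners that sit close use each other's basis functions, so the complex and the saddle point both come out a few kcal/mol too low relative to the separated molecules.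

Next question: what happens if you keep the geometries and change only the level? Side by side, with the saddle point and the minima on both sides kept as optimised at B3LYP-D3(BJ)/def2-SVP, the barrier in electronic energy above the separated molecules in the gas phase comes to 3.1 kcal/mol at B3LYP-D3(BJ)/def2-SVP, 9.6 kcal/mol at B3LYP/6-31G(d), 2.7 kcal/mol at B3LYP-D3(BJ)/6-31G(d), 2.1 kcal/mol at PBE0-D3(BJ)/def2-SVP and 7.8 kcal/mol at ωB97M-V/def2-TZVP. You can also read each one against the geometry's own level. For one of them, in electronic energy in the gas phase, the change from B3LYP-D3(BJ)/def2-SVP to B3LYP/6-31G(d)//B3LYP-D3(BJ)/def2-SVP raises the barrier, counted from the separated molecules, by 6.5 kcal/mol. With the dispersion correction kept in the name, in electronic energy in the gas phase, the change from B3LYP-D3(BJ)/def2-SVP to B3LYP-D3(BJ)/6-31G(d)//B3LYP-D3(BJ)/def2-SVP moves the barrier, counted from the separated molecules, by 0.4 kcal/mol, which counts as about the same. For the other functional, in electronic energy in the gas phase, the change from B3LYP-D3(BJ)/def2-SVP to PBE0-D3(BJ)/def2-SVP//B3LYP-D3(BJ)/def2-SVP moves the barrier, counted from the separated molecules, by 0.9 kcal/mol, which counts as about the same.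

Last, what does a surrounding medium do to the same saddle point? Take acetonitrile, described in two ways. In one model, going from the gas phase to a conductor-like polarizable continuum model of acetonitrile at B3LYP-D3(BJ)/def2-SVP, in electronic energy, raises the barrier, counted from the separated molecules, by 2.9 kcal/mol. In the second model, going from the gas phase to the SMD (solvation model based on density) continuum model of acetonitrile at B3LYP-D3(BJ)/def2-SVP, in electronic energy, raises the barrier, counted from the separated molecules, by 1.4 kcal/mol. And toluene? Again you have two descriptions. With the continuum of the conductor-like kind, going from the gas phase to a conductor-like polarizable continuum model of toluene at B3LYP-D3(BJ)/def2-SVP, in electronic energy, raises the barrier, counted from the separated molecules, by 1.6 kcal/mol. With the density-based one, going from the gas phase to the SMD (solvation model based on density) continuum model of toluene at B3LYP-D3(BJ)/def2-SVP, in electronic energy, moves the barrier, counted from the separated molecules, by 0.3 kcal/mol, which counts as about the same.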